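Start with the groups at the reacting atoms in the reaction as drawn, `C/[C:9](C1CC1)=[S+:1]\[O-:6].c1coc([C:3]#[CH:4])n1>>C[C@@:9]1(C2CC2)[S:1][O:6][CH:4]=[C:3]1c1ncco1`: a methyl and a cyclopropyl group sit on C9, an oxazole ring sits on C3, and one hydrogen sits on C4. The step drawn here, read from left to right, is a 1,3-dipolar cycloaddition of a sulfine (a thiocarbonyl oxide) to an alkyne.

What is each molecule? The sulfine `C/[C:9](=[S+:1]\[O-:6])C1CC1` is a chain of three atoms, C9, S1 and O6. C9 is double-bonded to S1, and S1 is singly bonded to O6, with a formal plus charge on S1 and a formal minus charge on O6. The alkyne `[CH:4]#[C:3]c1ncco1` has its triple bond between C3 and C4. C3 is joined directly to the ring carbon that stands between the ring oxygen and the ring nitrogen of the oxazole. No bond of that five-membered ring changes in this step.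

Which bonds change, then? Two bonds form, and each one ends on an alkyne carbon. C9-C3 forms, joining the carbon end of the sulfine to the alkyne carbon that bears the oxazole ring. O6-C4 forms, joining the oxygen end of the sulfine to the alkyne carbon that bears the hydrogen. C9-S1 drops to a single bond, and C3-C4 drops to a double bond. S1-O6 is drawn as a single bond on both sides of the arrow.

What is new in `C[C@@:9]1(C2CC2)[S:1][O:6][CH:4]=[C:3]1c1ncco1`? It has a five-membered ring of C9, S1, O6, C4 and C3, with sulfur and oxygen as neighbours, and it carries no formal charges. C9 now bears four different groups, and the drawing gives that centre one defined configuration.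

Electronic energies in the gas phase, barriers from the separated molecules; both levels on geometries from B3LYP-D3(BJ)/def2-SVP. 7.7 kcal/mol at B3LYP-D3(BJ)/def2-SVP, 17.3 kcal/mol at B3LYP-D3(BJ)/def2-TZVP: this step's barrier moves by +9.6 kcal/mol between the two. Its class, 511 steps computed alike, has a median of +8.2 kcal/mol for that change, with eight of ten from +6.9 kcal/mol to +9.8 kcal/mol: this step lies inside that span. A next step of this class computed alike: its barrier at B3LYP-D3(BJ)/def2-SVP plus the class's median, give or take 1.6 kcal/mol, is what to expect at B3LYP-D3(BJ)/def2-TZVP: it held in eight of ten or more of these steps. This step's own sum, 15.9 kcal/mol, misses its barrier at B3LYP-D3(BJ)/def2-TZVP by 1.4 kcal/mol: within the allowance.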